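`Clc1ccc([C:6]2=[CH:5][CH:2]=[CH:7][C@H:4]2[SiH3:9])cc1>>Clc1ccc([C:6]2([SiH3:9])[CH:4]=[CH:7][CH:2]=[CH:5]2)cc1`

`CO[C:6]1=[CH:5][CH:2]=[CH:7][C@@H:4]1[SiH3:9]>>CO[C:6]1([SiH3:9])[CH:5]=[CH:2][CH:7]=[CH:4]1`

Taken from left to right as drawn, the one reaction is a [1,5]-sigmatropic shift of a silyl group around a cyclopentadiene ring and so is the other.

The single change between the two structures is the group on C6: a 4-chlorophenyl group, bound through a ring carbon, in the 4-chlorophenyl member, and a methoxy group, bound through its oxygen, in the methoxy member. On the left-hand side of each reaction stands a cyclopentadiene ring whose saturated carbon is C4, which carries the silyl group and a hydrogen. On the right-hand side stands an isomer, again a cyclopentadiene ring, whose saturated carbon is C6, which carries the silyl group and the varied group. For both members, the right-hand side has the new bond Si9-C6, and Si9-C4 is lost. Within the ring, C4-C7 rises to a double bond, C5-C2 rises to a double bond, C6-C5 drops to a single bond and C2-C7 drops to a single bond. The varied group stands on C6 on each side, directly on an atom whose bonds change. On the left-hand side, C6 is the ring neighbour of C4, the carbon that holds the silicon; on the right-hand side, the varied group and the silyl group share C6.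

A reaction energy is, for both members, the difference between the reactant and the product, each at its lowest located minimum, left-hand side subtracted from right-hand side; the same structures, those optimised in the gas phase, are used in both media; lower means further towards the negative; at 1.0 kcal/mol or less apart, two reaction energies are too close to call; the level B3LYP-D3(BJ)/def2-SVP and electronic energy are common to the four reaction energies.

The reaction energies in the gas phase are 7.7 kcal/mol (the 4-chlorophenyl member) and 14.8 kcal/mol (the methoxy member); the difference comes to 7.1 kcal/mol, and the lower value belongs to the 4-chlorophenyl member.

In a conductor-like polarizable continuum model of toluene, 7.8 kcal/mol is computed as the reaction energy of the 4-chlorophenyl member, 14.8 kcal/mol as that of the methoxy member; the 4-chlorophenyl member's reaction energy is the lower of the two, by 7.0 kcal/mol.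

The difference, the methoxy member's reaction energy less the 4-chlorophenyl member's, is itself a reaction energy: that of a formal exchange, the methoxy member's reaction run forwards and the 4-chlorophenyl member's run backwards.

The step from the gas phase to the conductor-like model of toluene changes the reaction energy of the 4-chlorophenyl member by +0.1 kcal/mol and that of the methoxy member by 0.0 kcal/mol; the difference reads +7.1 kcal/mol in the gas phase and +7.0 kcal/mol in the conductor-like model of toluene and so changes by 0.1 kcal/mol.

Within the class (127 counted pairs from 106 reactions), by size, reaction energies shift by 0.1 kcal/mol in the median and differences change by 0.2 kcal/mol; eight in ten differences change by no more than 0.3 kcal/mol; of 108 pairs with a lower member in the gas phase, that member is still the lower in the conductor-like model of toluene in 105, the other one in none, and the call is too close in 3; that count includes this pair.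

Looking ahead to the next pair of this class, the difference in the conductor-like model of toluene can be put equal to the one in the gas phase, a rule that is off by 0.3 kcal/mol or less eight times out of ten; the ranking is kept in 105 of 108 ranked pairs; for a single reaction energy the median shift, 0.1 kcal/mol, is not above the 0.2 kcal/mol by which a difference changes; whether the continuum model is right in itself, these counts do not say.

For this pair the rule is off by 0.1 kcal/mol, a miss within the 0.3 kcal/mol that covers eight pairs in ten; in the gas phase as in the conductor-like model of toluene, the lower reaction energy belongs to the 4-chlorophenyl member.

How often such an estimate holds was counted on some computed cases of the class; for further cases it may hold less often.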